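Question: what happens to the bonds when dichlorocarbene meets acetylene, and how high is the barrier of that step?

One molecule, `[Cl:3][C:8][Cl:2]`, has the carbon C8, which carries the two chlorine atoms Cl2 and Cl3 and no hydrogen, and those two bonds are all the bonds it has. The other, `[CH:1]#[CH:7]`, has the carbons C1 and C7, which each carry one hydrogen and are joined to each other by a triple bond, and no other group sits on either of them. The two ends of that triple bond are alike as drawn. The step as drawn is `[Cl:3][C:8][Cl:2].[CH:1]#[CH:7]>>[Cl:3][C@@:8]1([Cl:2])[CH:1]=[CH:7]1`.

Read from left to right, the drawing joins the two molecules into one, and every atom on the left stands on the right. C8 has two neighbours on the left and four on the right: Cl2, Cl3, C1 and C7. Two bonds form, C8-C1 and C8-C7, and both of them end at the same carbon. C1-C7 is a triple bond on the left and a double bond on the right. C1 and C7 keep their hydrogens. The chlorine atoms stay on C8, and each is drawn with a single bond on both sides of the arrow. No bond breaks. C8, C1 and C7 now make a ring of three carbons, a cyclopropene ring with both chlorine atoms on the one carbon that bears no hydrogen. The remaining question is the height of the saddle point on the way to the product.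

Each number in a solvent rests on single points at the gas-phase geometries, in electronic energy at B3LYP-D3(BJ)/def2-SVP, and is set against the gas phase; the barrier is counted from the complex of the two partners; up to 0.5 kcal/mol counts as about the same. For this ring closure, the calculation finds a barrier of 4.1 kcal/mol in the gas phase. For acetonitrile, the conductor-like model raises the barrier by 0.3 kcal/mol; SMD lowers it by 0.5 kcal/mol: both count as about the same as in the gas phase. For toluene, the conductor-like model raises the barrier by 0.2 kcal/mol; SMD lowers it by 0.5 kcal/mol: both count as about the same as in the gas phase. Acetonitrile and toluene leave the barrier about where the other does, 0.1 kcal/mol apart, both in the conductor-like model. By charge is meant the IAO charge. The labelled atoms as drawn are the carbene carbon C8 with Cl2 and Cl3 and the acetylene carbons C1 and C7, and at them C8-C1 and C8-C7 form and C1-C7 goes from a triple to a double bond. Signs aside, the labelled atoms bear 0.23 e less charge at the transition state than at the reactant end of the path. In every 100 steps computed alike whose labelled atoms bear over 0.10 e less charge, signs aside, at the transition state, acetonitrile in the conductor-like model lowers the barrier in 31, raises it in 33 and leaves it about the same in 36: this step belongs to the 36 with about the same barrier; in SMD acetonitrile leaves this step's barrier about the same.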